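`CCC(=O)[C@:4](C)([CH2:8][CH:1]=[CH2:2])[CH:5]=[CH2:7]>>CCC(=O)/[C:4](C)=[CH:5]\[CH2:7][CH2:2][CH:1]=[CH2:8]`

`C[C@@:4](c1cccnc1)([CH2:8][CH:1]=[CH2:2])[CH:5]=[CH2:7]>>C/[C:4](c1cccnc1)=[CH:5]/[CH2:7][CH2:2][CH:1]=[CH2:8]`

The pair shown is made of two reactions of a single class: from left to right as drawn, a Cope rearrangement each time.

The propanoyl member and the 3-pyridyl member share six labelled carbons, C1, C2, C4, C5, C7 and C8, and a methyl group on C4. On the left-hand side of each stands a single molecule in which C4 has four carbon neighbours: the methyl group, the group that differs between the members, C8 and C5. C8 belongs to an allyl arm with its double bond between C1 and C2. C5 belongs to a vinyl arm with its double bond between C5 and C7. On the right-hand side of each stands a single open chain: C8 doubly bonded to C1, then C2 and C7 as two methylene carbons, then C5 doubly bonded to C4.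

C2-C7 forms and C8-C4 breaks. C1-C8 rises to a double bond, and C4-C5 rises to a double bond. C2-C1 drops to a single bond, and C5-C7 drops to a single bond.

One group differs. The propanoyl member carries a propanoyl group on C4, bound through its carbonyl carbon. The 3-pyridyl member carries a 3-pyridyl ring on C4, bound through a ring carbon. On the left-hand side this group sits on an end of the bond that breaks. On the right-hand side it sits on an end of the new double bond C4-C5.

The structures of reactants and products were optimised once, at B3LYP-D3(BJ)/def2-SVP, and both levels use them; right-hand side less left-hand side, taken between the reactant and the product, each at its lowest located minimum: that is either member's reaction energy; the four reaction energies are electronic energies, computed for the gas phase; two reaction energies within 1.0 kcal/mol of each other are too close to call; otherwise the more negative one is named as the lower.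

The propanoyl member has a reaction energy of -4.9 kcal/mol at B3LYP/def2-SVP, the 3-pyridyl member one of -7.9 kcal/mol; the two differ by 3.0 kcal/mol, with the 3-pyridyl member the lower.

At B3LYP-D3(BJ)/def2-SVP the propanoyl member shows a reaction energy of -4.6 kcal/mol, the 3-pyridyl member one of -6.1 kcal/mol, so that the 3-pyridyl member lies 1.5 kcal/mol lower.

The difference, the 3-pyridyl member's reaction energy less the propanoyl member's, is what a formal exchange would cost or give: the 3-pyridyl member's reaction forwards together with the propanoyl member's backwards.

The step from B3LYP/def2-SVP to B3LYP-D3(BJ)/def2-SVP changes the reaction energy of the propanoyl member by +0.3 kcal/mol and that of the 3-pyridyl member by +1.8 kcal/mol; that takes the difference from -3.0 kcal/mol to -1.5 kcal/mol: a change of 1.5 kcal/mol.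

For 249 pairs from 192 reactions of the class, a reaction energy shifts by 1.2 kcal/mol in the median, a difference by 0.9 kcal/mol (sizes only); eight in ten differences change by 1.7 kcal/mol at most; a lower member can be named at B3LYP/def2-SVP in 201 pairs: at B3LYP-D3(BJ)/def2-SVP the same member is lower in 160, the other in 2, and the call is too close in 39; that count includes this pair.

If a further pair from the class is to be judged, take the difference as it stands at B3LYP/def2-SVP and use that value at B3LYP-D3(BJ)/def2-SVP: eight pairs out of ten stay within 1.7 kcal/mol; the lower member stays the lower in 160 of 201 pairs that can be ranked; one reaction energy alone shifts by 1.2 kcal/mol in the median, more than the 0.9 kcal/mol of a difference but short of double; whether either level is right in itself, these counts do not say.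

Carried over unchanged, this pair's difference would be off by 1.5 kcal/mol, within the 1.7 kcal/mol allowed; at B3LYP/def2-SVP as at B3LYP-D3(BJ)/def2-SVP, the lower reaction energy belongs to the 3-pyridyl member.

How often such an estimate holds was counted on some computed cases of the class; for further cases it may hold less often.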